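Which bonds have to be made and which broken in `[CH:6]#[N+:2][O-:8].COC(=O)[C:1]#[C:9]C(F)(F)F>>COC(=O)[c:1]1[o:8][n:2][cH:6][c:9]1C(F)(F)F`? As drawn, from left to right, this step is a 1,3-dipolar cycloaddition of a nitrile oxide to an alkyne.

Take the left side of the arrow, and you find two molecules. One is the nitrile oxide `[CH:6]#[N+:2][O-:8]`, a chain of three atoms: C6, N2 and O8. What joins them? C6-N2 is a triple bond and N2-O8 is a single bond, with a formal positive charge on N2 and a formal negative charge on O8. C6 carries one hydrogen and no other group. The other molecule is the alkyne `COC(=O)[C:1]#[C:9]C(F)(F)F`, and its reacting atoms are C1 and C9, joined by the triple bond C9-C1. What does each of these two carbons bear? On C1 sits a methyl ester group, attached through its carbonyl carbon. On C9 sits a trifluoromethyl group. So each end of the alkyne has a substituent, while the carbon of the nitrile oxide has a hydrogen.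

Now you can answer the opening question. Two bonds form. C6-C9 joins the carbon of the nitrile oxide to the alkyne carbon with the trifluoromethyl group, and O8-C1 joins the oxygen to the alkyne carbon with the ester group. Does any bond break? None does, as drawn: every atom stays joined to the neighbours it had. What becomes of the two triple bonds, then? C6-N2 and C9-C1 are triple bonds on the left of the arrow and ring bonds on the right. N2-O8 is drawn as a single bond on both sides, and the formal charges on N2 and O8 are gone in the product.

Look at that product, `COC(=O)[c:1]1[o:8][n:2][cH:6][c:9]1C(F)(F)F`. It has a ring of five atoms, and you can walk round it from C1 to O8, on to N2, C6 and C9, and back to C1. The ester group still stands on C1, which is now the ring neighbour of O8. The trifluoromethyl group still stands on C9, now the ring neighbour of C6, and C6 keeps its hydrogen. At the saddle point, the reacting atoms C6, N2, O8, C1 and C9 form a ring of five atoms.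

At B3LYP-D3(BJ)/def2-SVP in the gas phase: electronic energies, counted from the complex of the two partners; a bond's progress is the share made of its change in Wiberg bond order between the path's two ends. 12.7 kcal/mol is the barrier, -80.6 kcal/mol the reaction energy. The saddle point has C6-C9 at 2.16 Å (bond order 0.28) and O8-C1 at 2.44 Å (bond order 0.17). There the two forming bonds have come 18% of their way on the mean; in its class, 118 steps computed alike, the median is 18% and eight of ten lie between 16% and 20%: this step lies inside that span. Cut in two at their median reaction energy, -76.2 kcal/mol, these steps part so: the more downhill half has its saddle points at a median of 17%, the other half at 19%: in this class the bonds have come less far at the saddle points of the more downhill steps; this step is of the more downhill half. Beside two other classes computed alike, from the most downhill on, each with its median reaction energy and the median of how far the bonds have come at its saddle points: this step's class, 118 steps: -76.2 kcal/mol, 18%; a [2+2] cycloaddition of two ketenes to a cyclobutane-1,3-dione, 68 steps: -27.8 kcal/mol, 39%; a cheletropic loss of sulfur dioxide from a 3-sulfolene to a diene, 408 steps: +1.1 kcal/mol, 54%. On a next step of this step's class allow for 2 points to either side of the class's median: eight of ten or more of its steps lie within that; less far the more downhill that next step is. At the more reliable ωB97M-V/def2-TZVP the median reaction energy for the cheletropic loss of sulfur dioxide from a 3-sulfolene to a diene would be about +14 kcal/mol in place of +1.1 kcal/mol.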